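`CC(C)(C)[N+:9](=[CH2:4])[O-:1].NC(=O)[CH:2]=[CH2:8]`

Five reacting atoms make up the ring of the transition state: O1, N9, C4, C8 and C2. Three of them come from one molecule and two from the other. The reaction as drawn is `CC(C)(C)[N+:9](=[CH2:4])[O-:1].NC(=O)[CH:2]=[CH2:8]>>CC(C)(C)[N:9]1[CH2:4][CH2:8][C@@H:2](C(N)=O)[O:1]1`. The step drawn here, read from left to right, is a 1,3-dipolar cycloaddition of a nitrone to an alkene.

The left-hand partner is `[CH2:4]=[N+:9]([O-:1])C(C)(C)C`. In it a tert-butyl group is bonded to N9, which carries the positive formal charge; N9 has a double bond to C4 and a single bond to O1, and O1 carries the negative formal charge. The right-hand partner is `[CH2:8]=[CH:2]C(N)=O`. Its double bond joins C8, a methylene end, to C2, and C2 bears the carbamoyl group. The three-atom chain O1, N9, C4 has O1 and C4 as its ends, and the other partner offers C2 and C8.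

In the product these five atoms are closed into a ring. The new bonds are C4-C8 and O1-C2, joining the ends of the one partner to the ends of the other. C4-N9 drops to a single bond, and C8-C2 drops to a single bond. N9-O1 is drawn as a single bond on both sides of the arrow. Both formal charges are gone in the product, and C2 is now a stereocentre that bears O1, C8 and the carbamoyl group. The transition state on this path is endo, with the carbonyl of the carbamoyl group s-cis to the reacting C8-C2 double bond.

Energies and bond orders come next. The level is B3LYP-D3(BJ)/def2-SVP in the gas phase, the energies are given in electronic energy and a barrier is counted from the complex of the two partners, unless something else is named. Bond orders are Wiberg bond orders in the IAO basis. Take the two new bonds, C4-C8 and O1-C2: at 3% of the stretch of the path in which the bonds change, the electronic energy at B3LYP-D3(BJ)/def2-SVP in the gas phase is 2.6 kcal/mol above the complex of the two partners, with C4-C8 at 2.63 Å (bond order 0.09), O1-C2 at 2.57 Å (0.06).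

Where on the path does the transition state lie? 43% of the stretch of the path in which the bonds change lies before the transition state.

How far have the bond changes come there? Judged by how far the bond changes have come at the transition state, 38% on average (under 40% early, over 60% late), the transition state is early; the per cent of the stretch says where it lies on the way, which is another measure.

How high is that transition state? The path's own energies give a barrier of 10.0 kcal/mol above the complex of the two partners, in electronic energy at B3LYP-D3(BJ)/def2-SVP in the gas phase. Beside it stands a barrier of 14.4 kcal/mol above the complex of the two partners, in electronic energy at ωB97M-V/def2-TZVP//B3LYP-D3(BJ)/def2-SVP in the gas phase.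

Do C4-C8 and O1-C2 change together or one after the other? Along the path C4-C8 changes before O1-C2. C4-C8 reaches half of its change at 43% of the stretch of the path in which the bonds change, and O1-C2 reaches half of its change at 66% of that stretch. The path runs in one stage.

Which of these two bonds has come further at the transition state? At the transition state, C4-C8 is further along than O1-C2.

Look once more at C4-C8 and O1-C2: at 99% of the stretch of the path in which the bonds change, the electronic energy at B3LYP-D3(BJ)/def2-SVP in the gas phase is 13.7 kcal/mol below the complex of the two partners, with C4-C8 at 1.56 Å (bond order 0.97), O1-C2 at 1.54 Å (0.86). The path goes on beyond the point at 99% of that stretch: the energy there is still 7.4 kcal/mol above the minimum at the product end of the path. The calculation finds a reaction energy that comes to -21.1 kcal/mol between the minima at the two ends of the path, in electronic energy at B3LYP-D3(BJ)/def2-SVP in the gas phase.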